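The question is what changes, bond by bond, in the step `CC(C)C[S:7][O:9][CH2:3][C:2]#[CH:8]>>CC(C)C[S@:7]([CH:8]=[C:2]=[CH2:3])=[O:9]`, and what barrier the calculation assigns to it. In the reactant `[CH:8]#[C:2][CH2:3][O:9][S:7]CC(C)C` an isobutyl group sits on S7, and S7 is joined by a single bond to O9. O9 links S7 to C3, a methylene carbon bearing two hydrogens. C3 is attached to C2, which carries no hydrogen and is joined by a triple bond to C8, the terminal alkyne carbon with its one hydrogen. The five atoms S7, O9, C3, C2 and C8 lie in an open chain, with the sulfur at one end and the alkyne terminus at the other. As drawn, from left to right, this step is a [2,3]-sigmatropic rearrangement of a propargylic sulfenate to an allenyl sulfoxide. The two ends of that chain become bonded: C8-S7 forms, a new bond between the terminal alkyne carbon and the sulfur. On the other side of the oxygen, C3-O9 breaks, which detaches the propargylic carbon from O9. Three further bonds change order in the same step. C2-C3 rises to a double bond, O9-S7 rises to a double bond, and C8-C2 drops from a triple to a double bond. At the saddle point the reacting atoms S7, O9, C3, C2 and C8 form a ring of five atoms. The isobutyl group stands on S7 on both sides of the arrow, and C8 and C3 keep their hydrogens. What is new in the product `[CH2:3]=[C:2]=[CH:8][S@:7](=[O:9])CC(C)C` is the sulfur-oxygen double bond on S7, the bond from S7 to C8, and the allene unit of C8, C2 and C3, with C3 now a terminal methylene; S7, bearing O9, C8 and the isobutyl group, is drawn as a stereocentre. Barriers from the reactant at its lowest located minimum, in electronic energy, in the gas phase, on geometries optimised at B3LYP-D3(BJ)/def2-SVP. -1.9 kcal/mol: by so much this step's barrier moves from M06-2X/def2-TZVP, 24.4 kcal/mol, to ωB97M-V/def2-TZVP, 22.5 kcal/mol. In its class, 65 steps computed alike, the same change comes to -1.8 kcal/mol in the median and to between -2.5 kcal/mol and -1.5 kcal/mol in eight of ten: this step lies inside that span. A next step of this class computed alike: its barrier at M06-2X/def2-TZVP plus the class's median, give or take 0.7 kcal/mol, is what to expect at ωB97M-V/def2-TZVP: it held in eight of ten or more of these steps. For this step the sum is 22.6 kcal/mol and the barrier at ωB97M-V/def2-TZVP 22.5 kcal/mol: 0.1 kcal/mol apart, within the allowance; with nothing added the two barriers lie 1.9 kcal/mol apart; this step is one of the 65 steps counted.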